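`Fc1c(F)c(F)c([N:1]=[N+:5]=[N-:8])c(F)c1F.CC(=O)O[CH:6]=[CH2:7]`

The bonds to account for are N1-C7 and N8-C6, the two that form in `Fc1c(F)c(F)c([N:1]=[N+:5]=[N-:8])c(F)c1F.CC(=O)O[CH:6]=[CH2:7]>>CC(=O)O[C@@H:6]1[N:8]=[N:5][N:1](c2c(F)c(F)c(F)c(F)c2F)[CH2:7]1`. In the same step N1-N5 drops to a single bond, and C7-C6 drops to a single bond. Nothing is drawn as cut: the azide stays whole, its three nitrogens N1, N5 and N8 now lying in a five-membered ring with C6 and C7. C6 keeps the acetate oxygen, and N1 keeps the pentafluorophenyl ring. The step drawn here, read from left to right, is a 1,3-dipolar cycloaddition of an azide to an alkene.

How high is the barrier of this step? From which starting point is it counted, and how far does the number move when that starting point or the method of calculation is changed?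

A number needs its terms stated. What follows is electronic energy at ωB97M-V/def2-TZVP on geometries from B3LYP-D3(BJ)/def2-SVP in the gas phase, with each barrier counted from the separated molecules, wherever nothing else is named. The calculation arrives at an 18.7 kcal/mol barrier at ωB97M-V/def2-TZVP//B3LYP-D3(BJ)/def2-SVP in the gas phase, in electronic energy, above the separated molecules.

Beside the separated molecules there is a second possible zero. The two partners form a complex, a minimum at the reactant end of the path. For the same saddle point the calculation also holds a 22.5 kcal/mol barrier at ωB97M-V/def2-TZVP//B3LYP-D3(BJ)/def2-SVP in the gas phase, in electronic energy, above the complex of the two partners. How far apart do the two zeros lie at the level of the geometries? Counted from the complex of the two partners the barrier in electronic energy at B3LYP-D3(BJ)/def2-SVP in the gas phase is 6.3 kcal/mol higher than counted from the separated molecules. The depth of the complex is no sharp number here: in a double-zeta basis close partners borrow each other's basis functions, and that lowers both the complex and the transition state by a few kcal/mol against the separated molecules.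

Now the method, with the geometries held fixed. What does each level make of the same saddle point? On the geometries optimised at B3LYP-D3(BJ)/def2-SVP, the saddle point's and those of the minima on both sides, the barrier in electronic energy above the separated molecules in the gas phase comes to 12.7 kcal/mol at B3LYP-D3(BJ)/def2-SVP, 11.2 kcal/mol at B3LYP-D3(BJ)/6-31G(d), 16.8 kcal/mol at M06-2X/6-311+G(d,p) and 18.7 kcal/mol at ωB97M-V/def2-TZVP. One comparison stays within a single functional and alters the basis set. With B3LYP-D3(BJ)/def2-SVP as the reference, B3LYP-D3(BJ)/6-31G(d)//B3LYP-D3(BJ)/def2-SVP gives a barrier, counted from the separated molecules, that is 1.5 kcal/mol lower, in electronic energy in the gas phase. Another alters functional and basis set at once. With B3LYP-D3(BJ)/def2-SVP as the reference, M06-2X/6-311+G(d,p)//B3LYP-D3(BJ)/def2-SVP gives a barrier, counted from the separated molecules, that is 4.1 kcal/mol higher, in electronic energy in the gas phase.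

Where does the step lead? The path ends in a -20.4 kcal/mol reaction energy at B3LYP-D3(BJ)/def2-SVP in the gas phase, in electronic energy, between the minima at the two ends of the path. It also shows a -26.5 kcal/mol reaction energy at ωB97M-V/def2-TZVP//B3LYP-D3(BJ)/def2-SVP in the gas phase, in electronic energy, between the minima at the two ends of the path.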